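Bonds to make in `CC(=O)[CH:1]=[N+:2]=[N-:3].CCO[CH:6]=[C:8](C)C>>CCO[C@H:6]1[C@@H:1](C(C)=O)[N:2]=[N:3][C:8]1(C)C`: C1-C6 and N3-C8, two new bonds that close a ring. No bond breaks outright. C1-N2 drops to a single bond, and C6-C8 drops to a single bond. Reading round the drawn product, the ring has five atoms, C1, N2, N3, C8 and C6, with a double bond between N2 and N3.

Now the starting materials, for later me. In the drawn diazo compound, C1 carries one hydrogen and the carbonyl group, N2 has a formal positive charge and N3 a formal negative charge. In the alkene, C6 carries one hydrogen and the ethoxy group, and C8 carries two methyl groups. So C1 meets the carbon with the ethoxy group, and N3 meets the carbon with the two methyl groups. The product is drawn neutral, with both formal charges gone.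

As drawn, from left to right, this step is a 1,3-dipolar cycloaddition of a diazo compound to an alkene.

At the transition state the reacting atoms form a ring of five atoms, and the carbonyl group on C1 is s-trans.

Open points to settle: how high is this saddle point? What happens to that number when only the method changes and the structures stay put? And where does the path end relative to its start?

Convention first: what follows is electronic energy at ωB97M-V/def2-TZVP on geometries from B3LYP-D3(BJ)/def2-SVP in the gas phase, with each barrier counted from the separated molecules, wherever nothing else is named. The calculation gives this saddle point a barrier of 20.7 kcal/mol above the separated molecules, in electronic energy at ωB97M-V/def2-TZVP//B3LYP-D3(BJ)/def2-SVP in the gas phase.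

Now hold the geometries and swap the method. Level after level on the same structures (the saddle point and the minima on both sides, from B3LYP-D3(BJ)/def2-SVP), the barrier in electronic energy above the separated molecules in the gas phase reads 15.5 kcal/mol at B3LYP-D3(BJ)/def2-SVP, 14.6 kcal/mol at B3LYP-D3(BJ)/6-31G(d), 19.8 kcal/mol at B3LYP-D3(BJ)/def2-TZVP, 23.7 kcal/mol at ωB97X-D/def2-TZVP and 20.7 kcal/mol at ωB97M-V/def2-TZVP.

Each shift below is taken against the level that supplied the geometries. In electronic energy in the gas phase, the change from B3LYP-D3(BJ)/def2-SVP to B3LYP-D3(BJ)/6-31G(d)//B3LYP-D3(BJ)/def2-SVP moves the barrier, counted from the separated molecules, by 0.9 kcal/mol: the two values count as about the same. Next, in electronic energy in the gas phase, the change from B3LYP-D3(BJ)/def2-SVP to B3LYP-D3(BJ)/def2-TZVP//B3LYP-D3(BJ)/def2-SVP raises the barrier, counted from the separated molecules, by 4.3 kcal/mol. Then, in electronic energy in the gas phase, the change from B3LYP-D3(BJ)/def2-SVP to ωB97X-D/def2-TZVP//B3LYP-D3(BJ)/def2-SVP raises the barrier, counted from the separated molecules, by 8.2 kcal/mol.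

Last, the end of the path.

The step has a -15.0 kcal/mol reaction energy between the minima at the two ends of the path, in electronic energy at B3LYP-D3(BJ)/def2-SVP in the gas phase.

The same step has a -24.7 kcal/mol reaction energy between the minima at the two ends of the path, in electronic energy at ωB97M-V/def2-TZVP//B3LYP-D3(BJ)/def2-SVP in the gas phase.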